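The propyl member: `CCC[C-:9]([C:5](C)=[CH2:4])[N+:6](C)=[CH2:8]>>CCC[C:9]1=[C:5](C)[CH2:4][CH2:8][N:6]1C`. The 3-furyl member: `C[C:5](=[CH2:4])[C-:9](c1ccoc1)[N+:6](C)=[CH2:8]>>C[C:5]1=[C:9](c2ccoc2)[N:6](C)[CH2:8][CH2:4]1`. Each of the two reactions drawn here, read from left to right, is a 1,5-electrocyclisation of a C-vinyl azomethine ylide.

Same in both: a five-atom chain running C4, C5, C9, N6, C8, with one methyl group on C5 and one on N6. C4 and C8 are the methylene ends of the chain. As drawn, C5-C4 and N6-C8 are double bonds, C9 carries the formal negative charge and N6 the formal positive one, so each reactant is neutral overall. The one new bond is C8-C4, which joins the two methylene ends and closes the ring. No bond breaks as drawn. C5-C4 drops to a single bond, N6-C8 drops to a single bond, and C9-C5 rises to a double bond.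

The one change between the members is the group on C9: a straight three-carbon chain in the propyl member, and a furan ring bonded through a carbon not next to its oxygen in the 3-furyl member. C9 is the middle atom of the chain. The group therefore sits on an atom of the changing C9-C5 bond, two bonds away from each end of C8-C4.

The propyl member gives `CCCC1=C(C)CCN1C`, and the 3-furyl member gives `CC1=C(c2ccoc2)N(C)CC1`. Each product is a five-membered ring with one nitrogen and no formal charges, and the varied group stays on the ring carbon next to that nitrogen.

The two barriers have the same kind of zero: the reactant at its lowest located minimum; the geometries come from the gas phase for both media; the barriers are given in electronic energy, all of them at B3LYP-D3(BJ)/def2-SVP; two barriers that lie 1.0 kcal/mol or less apart count as too close to call.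

The propyl member comes to a barrier of 8.8 kcal/mol in the gas phase, the 3-furyl member to one of 9.2 kcal/mol; the gap, 0.4 kcal/mol, is too close to call.

The barriers in a conductor-like polarizable continuum model of acetonitrile are 7.8 kcal/mol for the propyl member and 9.0 kcal/mol for the 3-furyl member: the two lie 1.2 kcal/mol apart, and the propyl member has the lower barrier.

The propyl member's barrier moves by -1.0 kcal/mol from the gas phase to the conductor-like model of acetonitrile, the 3-furyl member's by -0.2 kcal/mol: the gap (the 3-furyl member's barrier less the propyl member's) goes from +0.4 kcal/mol to +1.2 kcal/mol and so moves by 0.8 kcal/mol.

Over 169 counted pairs, made of 127 reactions of this class, the sizes of the moves have these medians: 0.3 kcal/mol for a barrier, 0.3 kcal/mol for a gap; for eight of ten gaps the move is 0.8 kcal/mol or less; taken over the 86 pairs whose gap is called in the gas phase: the same order in the conductor-like model of acetonitrile in 67, the other order in none, too close to call in 19; this pair is among those counted.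

Turning to a further pair of the class, what the gap is in the gas phase serves as the estimate in the conductor-like model of acetonitrile, and eight of ten stay within 0.8 kcal/mol of that; a barrier by itself moves by 0.3 kcal/mol in the median, no further than a gap (0.3 kcal/mol); none of these numbers says how accurate the continuum model is.

This pair's own move of the gap, 0.8 kcal/mol, lies within the 0.8 kcal/mol that covers eight cases of ten; too close to call in the gas phase, the pair's order is called in the conductor-like model of acetonitrile: the propyl member has the lower barrier.

How often such an estimate holds was counted on some computed cases of the class; for further cases it may hold less often.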